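The reactant side holds one small molecule: a central nitrogen that carries an amino group, a nitroso group and a formyl group. In the product the formyl group sits on the former nitroso nitrogen, which is drawn with a positive formal charge beside a negative oxygen. The whole change is `N[N:8]([N:5]=[O:3])[CH:6]=O>>N/[N:8]=[N+:5](\[O-:3])[CH:6]=O`. C6-N5 forms and N8-C6 breaks.

The IAO charges on the labelled atoms, at B3LYP-D3(BJ)/def2-SVP, in e, each at the reactant end of the path, at the transition state and at the product end: O3 -0.32, -0.40, -0.50; N5 0.11, 0.16, 0.28; C6 0.31, 0.31, 0.31; N8 0.05, -0.07, -0.12.

N8 is the central nitrogen of the reactant, bonded to the amino group, to the nitroso nitrogen and to the formyl carbon. In the calculation, on the way to the transition state N8 has become more negative by 0.12 e: the largest such shift among the labelled atoms.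

About half of the shift in charge on the labelled atoms is done by the transition state.

The Wiberg bond orders (IAO basis, at B3LYP-D3(BJ)/def2-SVP) of the bonds that change, again at the reactant end of the path, the transition state and the product end: C6-N5 0.01, 0.44, 0.92; N8-C6 1.07, 0.42, 0.02; N5-O3 1.68, 1.48, 1.27. In the drawing N5-N8 also changes, from a single to a double bond.

C6 is the formyl carbon, and it keeps its hydrogen and its oxygen on both sides of the drawing. N5 is the nitrogen of the nitroso group, the direct neighbour of N8, so the formyl group passes from one nitrogen to the adjacent one. At the formyl carbon the computed orders show that at the transition state N8-C6, which breaks, has gone through 62% of its change in bond order, the most among the bonds that form or break, and C6-N5, which forms, through 47%, the least.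

The synchronicity at the transition state is 0.86: it is counted only over the bonds that form or break (C6-N5 and N8-C6), not over those that only change their order, and 1 would mean that all of them have gone through the same share of their change in bond order.

In the mode that belongs to the single imaginary frequency of 344i cm-1 at the transition state, C6-N5 has the largest share of the stretching of the two forming and breaking bonds: 58%.

For the passage of the formyl group from N8 to N5 the calculation finds a barrier of 40.2 kcal/mol in electronic energy above the minimum at the reactant end of the path at ωB97M-V/def2-TZVP//B3LYP-D3(BJ)/def2-SVP in the gas phase.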